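Here is the step, with the groups beside its reacting atoms in plain view: `CC[C@]1(C(=O)OC)C[C@@H:6]2[N:2]=[N:7][C@H:8]1[CH:3]=[N:1]2>>CC[C@]1(C(=O)OC)C[CH:6]=[N:1][CH:3]=[CH:8]1.[N:7]#[N:2]`. As drawn, from left to right, this step is a retro-Diels-Alder loss of dinitrogen from the bicyclic adduct of an azine and an alkene. C8 bears one hydrogen and is bonded to the quaternary ring carbon that carries an ethyl group and a methyl ester. C6 also bears one hydrogen, and its only carbon neighbour is a ring methylene, which links it to that same quaternary carbon. C6 and C8 are the bridgeheads of `CC[C@]1(C(=O)OC)C[C@H:6]2[N:1]=[CH:3][C@@H:8]1[N:7]=[N:2]2`, joined by three bridges of two atoms each: N2 and N7 with their nitrogen-nitrogen double bond, the imine unit of C3 and N1, with C3 on C8 and N1 on C6, and the methylene with the quaternary carbon. Two bonds break, C8-N7 and N2-C6, and N2 and N7 leave as `N#N`, now joined by a triple bond. The six-membered ring left behind is `CC[C@@]1(C(=O)OC)[CH:8]=[CH:3][N:1]=[CH:6]C1`, with N1 as its one nitrogen. In it C8-C3 rises to a double bond, C6-N1 rises to a double bond, and N1-C3 drops to a single bond. Geometries from B3LYP-D3(BJ)/def2-SVP; on them electronic energies in the gas phase, barriers from the reactant at its lowest located minimum. This step's barrier reads 7.7 kcal/mol at B3LYP/def2-SVP and 8.1 kcal/mol at B3LYP-D3(BJ)/def2-SVP, a move by +0.4 kcal/mol. In its class, 376 steps computed alike, the same change comes to +0.3 kcal/mol in the median and to between +0.1 kcal/mol and +0.6 kcal/mol in eight of ten: this step lies inside that span. In the median the class hardly moves, by +0.3 kcal/mol: what matters is the allowance; for a next step of this class computed alike, add the class's median to its barrier at B3LYP/def2-SVP and allow 0.3 kcal/mol either way for the barrier at B3LYP-D3(BJ)/def2-SVP: it held in eight of ten or more of these steps. Left as it stands, this step's 7.7 kcal/mol at B3LYP/def2-SVP lies 0.4 kcal/mol from its barrier at B3LYP-D3(BJ)/def2-SVP; with the median added the sum reads 8.0 kcal/mol and misses by 0.1 kcal/mol: within the allowance. The 376 steps counted do not include this step.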